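`C[C:9]1=[CH:5][CH:1]=[C:4](c2ccco2)[CH2:6][S:8](=O)(=O)[CH2:3]1`

C6-S8 and C3-S8 have to break, and no pair of atoms that stands apart in the reactant has to join: `C[C:9]1=[CH:5][CH:1]=[C:4](c2ccco2)[CH2:6][S:8](=O)(=O)[CH2:3]1>>C[C:9](/[CH:5]=[CH:1]\[C:4](c1ccco1)=[CH2:6])=[CH2:3].O=[S:8]=O`.

As drawn, from left to right, this step is a cheletropic loss of sulfur dioxide from a 2,7-dihydrothiepine 1,1-dioxide to a hexa-1,3,5-triene whose middle double bond is cis along the chain.

What is the reactant? `C[C:9]1=[CH:5][CH:1]=[C:4](c2ccco2)[CH2:6][S:8](=O)(=O)[CH2:3]1` is a seven-membered ring of six carbons and one sulfur, running S8, C3, C9, C5, C1, C4, C6 and back to S8.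

What sits at the atoms that lose their bonds? S8 carries two oxygens, each doubly bonded, and stands between the methylene carbons C3 and C6.

What lies next to those two carbons? C3 is joined to C9, which bears a methyl group and a double bond to C5. C6 is joined to C4, which bears a furan ring, attached through the carbon next to the ring oxygen, and a double bond to C1. C5 and C1 each bear one hydrogen and are joined by a single bond.

What is new in the products? C3-C9, C1-C5 and C4-C6 each rise to a double bond, while C5-C9 and C1-C4 each drop to a single bond. The seven-membered ring is gone: C3 and C6 are methylene ends of the open chain `C=C(C)/C=C\C(=C)c1ccco1`, and S8 departs with its two oxygens as `O=S=O`.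

The geometries come from B3LYP-D3(BJ)/def2-SVP; the barriers, electronic energies in the gas phase, count from the reactant at its lowest located minimum.

34.9 kcal/mol at M06-2X/def2-TZVP, 37.7 kcal/mol at ωB97M-V/def2-TZVP: this step's barrier moves by +2.8 kcal/mol between the two.

For that change the class's median is +2.7 kcal/mol over 109 steps computed alike; eight of ten lie between +2.5 kcal/mol and +3.0 kcal/mol; this step lies inside that span.

The barrier at ωB97M-V/def2-TZVP of a next step computed alike is estimated by its barrier at M06-2X/def2-TZVP with the class's median added, give or take 0.3 kcal/mol: it held in eight of ten or more of these steps.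

This step's own barriers, 34.9 kcal/mol at M06-2X/def2-TZVP and 37.7 kcal/mol at ωB97M-V/def2-TZVP, differ by 2.8 kcal/mol; the class's median added gives a sum of 37.6 kcal/mol, 0.1 kcal/mol away: within the allowance.

This step is itself among the 109 steps counted.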